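I read the drawing first: `C1CC1/[CH:8]=[CH:6]/[CH:1]=[CH2:9].COC(=O)C[CH:2]=[O:4]>>COC(=O)C[C@H:2]1[C@@H:8](C2CC2)[CH:6]=[CH:1][CH2:9][O:4]1`. C8 carries a cyclopropyl ring. It stands at one end of the chain C8, C6, C1, C9. C9 is a bare methylene end. C2 is the aldehyde carbon, double-bonded to O4. C2 also carries a methylene group, and that methylene carries the ester group.

As drawn, from left to right, this step is a hetero-Diels-Alder reaction of a diene with a heterodienophile.

I commit to the bonds. Two bonds form: C8-C2 and C9-O4. C6-C1 rises to a double bond. C8-C6 drops to a single bond. C1-C9 drops to a single bond. C2-O4 drops to a single bond. The product ring has six atoms, O4 among them. The reacting atoms form a ring of six atoms at the transition state, and its shape is endo.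

What would the structures lead me to expect? The forecaster reasoned that the cyclopropyl group should be a mild donor into the diene and raise its reactivity a little. It thought that the ester group, one carbon removed from the aldehyde, would give only slight activation. It expected a barrier typical of an uncatalysed aldehyde cycloaddition in the gas phase. The forecaster reasoned that trading two pi bonds for two new single bonds and a ring should release energy. It expected less release than from an all-carbon cycloaddition, since it judged the carbonyl pi bond strong and the product ring substituted at both new centres.

Now I need an energy. From here on, unless the sentence names something else, read every energy as electronic energy at ωB97M-V/def2-TZVP on geometries from B3LYP-D3(BJ)/def2-SVP in the gas phase and every barrier as measured from the separated molecules. The calculation gives a barrier of 23.4 kcal/mol in electronic energy above the separated molecules at ωB97M-V/def2-TZVP//B3LYP-D3(BJ)/def2-SVP in the gas phase. The blind forecast of 26.0 kcal/mol for the barrier in electronic energy above the separated molecules at ωB97M-V/def2-TZVP//B3LYP-D3(BJ)/def2-SVP in the gas phase turned out 2.6 kcal/mol too high.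

I step through the kinds of energy. Adding zero-point energy, I get a barrier of 26.1 kcal/mol in electronic energy with zero-point energy above the separated molecules at ωB97M-V/def2-TZVP//B3LYP-D3(BJ)/def2-SVP in the gas phase. Enthalpy comes next, with a barrier of 24.8 kcal/mol in enthalpy above the separated molecules at ωB97M-V/def2-TZVP//B3LYP-D3(BJ)/def2-SVP in the gas phase. Free energy then gives a barrier of 41.0 kcal/mol in free energy (harmonic, 1 atm) above the separated molecules at ωB97M-V/def2-TZVP//B3LYP-D3(BJ)/def2-SVP in the gas phase. I change the standard state and write down a barrier of 39.1 kcal/mol in free energy (harmonic, 1 M) above the separated molecules at ωB97M-V/def2-TZVP//B3LYP-D3(BJ)/def2-SVP in the gas phase.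

Low modes are the next thing to treat. In Grimme's treatment, each vibration's entropy lies between that of a harmonic oscillator and that of a free rotor, the softer vibration lying closer to the rotor, while zero-point energy and enthalpy stay harmonic. This treatment yields a barrier of 41.2 kcal/mol in free energy (low modes after Grimme, 1 atm) above the separated molecules at ωB97M-V/def2-TZVP//B3LYP-D3(BJ)/def2-SVP in the gas phase. With the other standard state I have a barrier of 39.3 kcal/mol in free energy (low modes after Grimme, 1 M) above the separated molecules at ωB97M-V/def2-TZVP//B3LYP-D3(BJ)/def2-SVP in the gas phase.

I keep the geometries and change the method. One set of structures, the saddle point and the minima on both sides as optimised at B3LYP-D3(BJ)/def2-SVP, gives a barrier in electronic energy above the separated molecules in the gas phase of 17.8 kcal/mol at B3LYP-D3(BJ)/def2-SVP, 17.1 kcal/mol at B3LYP-D3(BJ)/6-31G(d), 21.7 kcal/mol at M06-2X/6-311+G(d,p), 23.4 kcal/mol at M06-2X/def2-TZVP and 23.4 kcal/mol at ωB97M-V/def2-TZVP. From B3LYP-D3(BJ)/def2-SVP to B3LYP-D3(BJ)/6-31G(d)//B3LYP-D3(BJ)/def2-SVP the barrier, counted from the separated molecules, moves by 0.7 kcal/mol: the two values count as about the same; both barriers are in electronic energy in the gas phase. From B3LYP-D3(BJ)/def2-SVP to M06-2X/6-311+G(d,p)//B3LYP-D3(BJ)/def2-SVP the barrier, counted from the separated molecules, rises by 3.9 kcal/mol; both barriers are in electronic energy in the gas phase. From B3LYP-D3(BJ)/def2-SVP to M06-2X/def2-TZVP//B3LYP-D3(BJ)/def2-SVP the barrier, counted from the separated molecules, rises by 5.6 kcal/mol; both barriers are in electronic energy in the gas phase.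

Solvent comes last. Going from the gas phase to a conductor-like polarizable continuum model of toluene at B3LYP-D3(BJ)/def2-SVP, in electronic energy, raises the barrier, counted from the separated molecules, by 1.2 kcal/mol. Going from the gas phase to the SMD (solvation model based on density) continuum model of toluene at B3LYP-D3(BJ)/def2-SVP, in electronic energy, raises the barrier, counted from the separated molecules, by 2.1 kcal/mol. Going from the gas phase to a conductor-like polarizable continuum model of acetonitrile at B3LYP-D3(BJ)/def2-SVP, in electronic energy, raises the barrier, counted from the separated molecules, by 2.1 kcal/mol. Going from the gas phase to the SMD (solvation model based on density) continuum model of acetonitrile at B3LYP-D3(BJ)/def2-SVP, in electronic energy, raises the barrier, counted from the separated molecules, by 2.7 kcal/mol.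

Where does the step lead? I find a -22.2 kcal/mol reaction energy in electronic energy between the minima at the two ends of the path at ωB97M-V/def2-TZVP//B3LYP-D3(BJ)/def2-SVP in the gas phase. I note a -19.2 kcal/mol reaction energy in electronic energy between the minima at the two ends of the path at B3LYP-D3(BJ)/def2-SVP in the gas phase. I reach a -26.5 kcal/mol reaction energy in electronic energy between the separate, relaxed molecules of the two sides at ωB97M-V/def2-TZVP//B3LYP-D3(BJ)/def2-SVP in the gas phase. The blind forecast of -20.0 kcal/mol for the reaction energy in electronic energy between the separate, relaxed molecules of the two sides at ωB97M-V/def2-TZVP//B3LYP-D3(BJ)/def2-SVP in the gas phase turned out 6.5 kcal/mol too high.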